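Two structures, and the first thought would go to the ring with three nitrogens. I write the step down as drawn: `[cH:6]1[cH:4][n:1][n:3][cH:5][n:11]1.C1CC1[CH:7]=[CH2:10]>>C1CC1[C@H:7]1[C@H:5]2[N:3]=[N:1][C@H:4]([CH:6]=[N:11]2)[CH2:10]1`. As drawn, from left to right, this step is a Diels-Alder reaction of an azine with an alkene. Partner A is `[cH:6]1[cH:4][n:1][n:3][cH:5][n:11]1`, which bears N1, N3, C4, C5, C6 and N11, and partner B is `[CH2:10]=[CH:7]C1CC1`, which bears C7 and C10.

I read the atoms. C4 sits between N1 and C6. C5 sits between N3 and N11. C7 carries the cyclopropyl group, and C10 is the methylene end. Two bonds form: C4-C10 and C5-C7. C10-C7 drops to a single bond. In the drawn adduct, N1-N3 and C6-N11 are double bonds.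

Now the forecast, one step at a time. The ring should supply four atoms and the alkene should supply two. The forecaster reasoned that three nitrogens leave the ring electron poor. It reasoned that electrons should flow from the alkene toward the ring. That mismatch should help the reaction. The forecaster argued that the stabilisation of the six-membered ring would still have to be paid for on the way to the adduct. The cyclopropyl group on C7 should push a little density through its bent bonds and trim the barrier slightly. The forecaster concluded with one firm figure for the barrier.

Next come the two new bonds. The terminal carbon C10 should be the more nucleophilic end, since it would be unhindered and the cyclopropyl group would push density down the alkene. The forecaster expected C4-C10 to be the shorter and more developed bond. C5-C7 should be appreciably longer, since C7 would carry the ring and be less nucleophilic. It guessed a distance for each.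

One question remains: where on the path the saddle point should sit. The forecaster pictured both new bonds as still long at that point. It pictured the ring as nearly planar there, with a far more compact adduct still to come. It concluded that the transition state should sit in the middle of the path.

I turn to the calculation, and I start with the energy. Energies are given in electronic energy at ωB97M-V/def2-TZVP//B3LYP-D3(BJ)/def2-SVP in the gas phase, unless something else is named, and a barrier is counted from the separated molecules. I take the two ends of the step. The calculation has a reaction energy in electronic energy between the separate, relaxed molecules of the two sides at ωB97M-V/def2-TZVP//B3LYP-D3(BJ)/def2-SVP in the gas phase that comes to -19.3 kcal/mol.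

Now the climb. Keeping the structures of the saddle point and of the minima on both sides as B3LYP-D3(BJ)/def2-SVP gave them, the barrier in electronic energy above the separated molecules in the gas phase is 16.2 kcal/mol at B3LYP-D3(BJ)/def2-SVP, 24.5 kcal/mol at B3LYP/6-31G(d), 15.7 kcal/mol at M06-2X/6-31G(d), 12.4 kcal/mol at PBE0-D3(BJ)/def2-SVP and 19.8 kcal/mol at ωB97M-V/def2-TZVP. The blind forecast of 24.0 kcal/mol for the barrier in electronic energy above the separated molecules at ωB97M-V/def2-TZVP//B3LYP-D3(BJ)/def2-SVP in the gas phase was 4.2 kcal/mol too high.

I look at the path itself. The path runs in one stage.

I go to the geometry. The new bond at C10 is my next stop. The optimised structure has C4-C10 measuring 2.09 Å at the transition state. The forecast of 2.18 Å for C4-C10 was 0.09 Å too long, which counts as a hit.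

I move to the other new bond. Here I find C5-C7 measuring 2.18 Å. The forecast of 2.40 Å for C5-C7 was 0.22 Å too long.

I set the two side by side. C4-C10 at the transition state, 2.09 Å, is shorter than C5-C7, 2.18 Å. The path carries them on to C4-C10 measuring 1.56 Å at the product end of the path and C5-C7 measuring 1.57 Å.

One convention before I go on: by bond order is meant the Wiberg bond order in the IAO basis, by charge the IAO charge, at B3LYP-D3(BJ)/def2-SVP. How far have the bonds come? The new bonds carry a C4-C10 bond order of 0.44 at the transition state and a C5-C7 bond order of 0.36. The alkene shows a C10-C7 bond order of 1.45. Inside the ring I read an N1-N3 bond order of 1.63 and a C6-N11 bond order of 1.63. The ring also has a C4-N1 bond order of 1.23 and an N3-C5 bond order of 1.22. Its last two bonds stand at a C6-C4 bond order of 1.19 and a C5-N11 bond order of 1.26.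

I put this in terms of progress. C4-C10 has made 46% of its change in bond order. C5-C7 has made 39% of its change in bond order. On average the two forming bonds stand at 42% of their change in bond order. The blind forecast that the transition state would be central holds: the transition state is central.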